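What can I read off this step from its structures alone, atom by atom?

Start at the reacting atoms of `C[Si](C)(C)CC[CH2:2][C:3](=O)[CH:8]=[N+:7]=[N-:6]>>C[Si](C)(C)CC[CH2:2][CH:8]=[C:3]=O.[N:7]#[N:6]`. C3 is a carbonyl carbon with two carbon neighbours: the methylene carbon C2 on one side and C8 on the other. C8 carries one hydrogen and the diazo group, in which N7 bears the positive formal charge and the terminal N6 bears the negative one. As drawn, from left to right, this step is a Wolff rearrangement.

The reactant is a diazo ketone: a chain of three methylene carbons, C2 among them, runs from C3 to a silicon atom with three methyl groups. The product side holds two molecules. One is a ketene, with the carbon sequence C2, C8, C3 and the oxygen at the end on C3. The other is dinitrogen, built from N7 and N6 and free of formal charges. One new bond appears, C2-C8. Two bonds are gone, C2-C3 and C8-N7. C2 passes from C3 to C8, taking its chain with it. In the same step, C3-C8 rises to a double bond, and N7-N6, drawn double in the reactant, stands as a triple bond in dinitrogen.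

The two levels differ in how the energy is computed, not in the structures: the geometries are those of B3LYP-D3(BJ)/def2-SVP; reaction energies are differences between the separate, relaxed molecules of the two sides; electronic energies in the gas phase are used throughout. For this step the calculation gives a reaction energy of -22.2 kcal/mol at B3LYP-D3(BJ)/def2-SVP and of -27.2 kcal/mol at B3LYP-D3(BJ)/def2-TZVP; that is a shift of -5.0 kcal/mol. Among the 110 steps counted for this class, the shift has its median at -5.9 kcal/mol; -6.4 kcal/mol to -5.3 kcal/mol holds eight of ten; this step is among those counted and lies over that span. Given a further step of the class, its reaction energy at B3LYP-D3(BJ)/def2-SVP less 5.9 kcal/mol stands for the one at B3LYP-D3(BJ)/def2-TZVP, with a margin of 0.6 kcal/mol (how far that span reaches from its median); the margin is on the shift between the two levels alone, not on how accurate either level is. On this step: -22.2 kcal/mol less 5.9 kcal/mol gives -28.1 kcal/mol, where B3LYP-D3(BJ)/def2-TZVP gives -27.2 kcal/mol; the difference, 0.9 kcal/mol, is outside the margin.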